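In `C[O:8][C:3](=[O:5])[C:4]1(C)N=[C:9]1C>>C[O:8]/[C:9](C)=N/[C:4](C)=[C:3]=[O:5]`, with C9-O8 to be made and C9-C4 and C3-O8 to be broken, what becomes of the molecule?

Sorted by what happens to the bonds, this step stands with steps that start from one molecule, from two public data sets, recomputed at one level, in which likewise a carbon-oxygen bond forms, a carbon-carbon bond breaks, a carbon-oxygen bond breaks and a carbon-carbon single bond becomes a double bond. In the steps of one class the same bonds change and the same ones share an atom; the members have at most 10 non-hydrogen atoms.

The reactant is one neutral molecule built on a three-membered ring of C4, C9 and a nitrogen atom, with a double bond joining C9 to that nitrogen. C9 carries a methyl group. C4 carries another methyl group and the methyl ester group, whose carbonyl carbon is C3. In that ester, O5 is the carbonyl oxygen and O8 is the oxygen that bears the methyl group. C3-O8 breaks, and C9-O8 forms, which places O8 with its methyl group on C9. C9-C4 breaks, which opens the three-membered ring. C3-C4 rises to a double bond. At the transition state, four of the five labelled atoms form a ring, and the other labelled atom lies outside it. The product is an open chain with a ketene end: C3 stands double-bonded to O5 and to C4, and C4 bears its methyl group and the nitrogen atom. C9 now bears its methyl group, O8 and the double bond to nitrogen.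

B3LYP-D3(BJ)/def2-SVP, gas phase, for energies, geometries and harmonic frequencies alike; in this class one molecule passes through the saddle point, and both barriers count from the minimum at the reactant end of the path. A barrier with zero-point energy is the electronic barrier plus the change in the energy that vibrations retain at absolute zero. -2.2 kcal/mol: that is the correction of this step, whose barrier is 60.6 kcal/mol in electronic energy and 58.4 kcal/mol with zero-point energy. 325 steps counted for the class: a median correction of -3.1 kcal/mol, four in five between -4.3 kcal/mol and -2.0 kcal/mol; this step's correction lies inside that range. With 3.1 kcal/mol taken off, the electronic barrier met the barrier with zero-point energy within 1.2 kcal/mol in at least four of five counted steps; the same serves for a further step of the class. What the median correction gives here, 57.5 kcal/mol, misses the computed 58.4 kcal/mol by 0.9 kcal/mol: inside the margin.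

How often such an estimate holds was counted on some computed cases of the class; for further cases it may hold less often.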